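Start with what the forecaster could see. It had the two drawn structures, `C=C[N:6](N)[O:4][CH2:8]C` and `C=C[N+](N)([O-])CC`, the list of bonds that change, and the name of the method. It had no energy, no optimised geometry, no number of any kind. You are in the same position for a moment, so look at the drawing with me.

What happens on the page? The ethyl group hangs on O4 through its methylene carbon C8. N6 carries a vinyl group, an amino group and O4. In the step, C8-O4 breaks and C8-N6 forms, while N6 and O4 stay joined. In the product N6 has four substituents and a formal positive charge, and O4 has a formal negative charge. With its labels the step is `C=C[N:6](N)[O:4][CH2:8]C>>C=C[N+:6](N)([O-:4])[CH2:8]C`.

How did the forecaster get from there to its guesses? The forecaster reasoned that the opposite migration, from the charged nitrogen to the oxide oxygen, should release energy. It concluded that the direction asked for should cost energy, and that the transition state should therefore look like the product. The forecaster argued that the conjugation of the nitrogen lone pair with the vinyl and amino groups would be given up once N6 has four substituents, though it was mistaken about the amino group, since that lone pair can conjugate only with the vinyl group. It thought that O4 would have to carry its negative charge with nothing around to help it. The forecaster pictured C8 bridging O4 and N6 in a three-centred arrangement, which it expected to be costly. From all this it expected a very high barrier. For the geometry it expected both changing bonds to be stretched beyond ordinary single bonds at the saddle point.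

Now to the calculation, and geometry comes ahead of energy. Where does C8 begin and where does it end? The optimised minima show a C8-O4 distance of 1.42 Å at the reactant end of the path and a C8-N6 distance of 1.53 Å at the product end of the path. And in between? For the bond to nitrogen, the saddle point has a C8-N6 distance of 1.86 Å at the transition state. On that distance, the forecast of 2.02 Å for C8-N6 was 0.16 Å too long. The bond to oxygen comes next, and the same structure has a C8-O4 distance of 1.93 Å. The forecast of 1.98 Å for C8-O4 was 0.05 Å too long, which counts as a hit.

How high is the saddle point? You need a convention for the energies: the level is B3LYP-D3(BJ)/def2-SVP in the gas phase and the energies are given in electronic energy, unless something else is named; a barrier is counted from the minimum at the reactant end of the path. Single points at two other functionals on the same geometries give a barrier of 76.7 kcal/mol in electronic energy above the minimum at the reactant end of the path at M06-2X/def2-TZVP//B3LYP-D3(BJ)/def2-SVP in the gas phase and a barrier of 74.6 kcal/mol in electronic energy above the minimum at the reactant end of the path at ωB97M-V/def2-TZVP//B3LYP-D3(BJ)/def2-SVP in the gas phase. At the level of the geometry itself the climb comes out as a barrier of 75.9 kcal/mol in electronic energy above the minimum at the reactant end of the path at B3LYP-D3(BJ)/def2-SVP in the gas phase. As to the height, the blind forecast of 56.0 kcal/mol for the barrier in electronic energy above the minimum at the reactant end of the path at B3LYP-D3(BJ)/def2-SVP in the gas phase was 19.9 kcal/mol too low. The product minimum lies at a reaction energy of 20.3 kcal/mol in electronic energy between the minima at the two ends of the path at B3LYP-D3(BJ)/def2-SVP in the gas phase.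

Which question is left? The look of the transition state, and for that you need one more definition: by bond order is meant the Wiberg bond order in the IAO basis, by charge the IAO charge. According to the path, the path has a single stage. How far has each bond come at its top? C8-N6 has made 49% of its change in bond order at the transition state, and C8-O4 has made 67% of its change in bond order. Averaged, the two forming and breaking bonds have made 58% of their change in bond order on average. Regarding the position along the path, the blind forecast that the transition state would be late does not hold: the transition state is central.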